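Student: What exactly changes between the two molecules and the ring in this step, atom by atom?

Tutor: Start with the groups at the reacting atoms, which you can read straight off the drawing: `CC(=O)[N-:9][N+:1](C)=[CH2:5].CC(=O)[C:3]#[CH:7]>>CC(=O)[N:9]1[N:1](C)[CH2:5][C:3](C(C)=O)=[CH:7]1`. The left-hand molecule, `CC(=O)[N-:9][N+:1](C)=[CH2:5]`, offers three reacting atoms in a row, N9, N1 and C5: N9 bears an acetyl group and the formal negative charge, N1 bears a methyl group and the formal positive charge, and C5 is a methylene end. The right-hand molecule, `CC(=O)[C:3]#[CH:7]`, is a terminal alkyne with an acetyl group on C3 and a single hydrogen on C7. The step drawn here, read from left to right, is a 1,3-dipolar cycloaddition of an azomethine imine to an alkyne.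

On the product side stands one neutral molecule, `CC(=O)[N:9]1[N:1](C)[CH2:5][C:3](C(C)=O)=[CH:7]1`, a five-membered ring with two nitrogen atoms side by side. Two bonds are new there. C5-C3 forms, joining the methylene end to the acetyl-bearing alkyne carbon, and N9-C7 forms, joining the acetyl-bearing nitrogen to the alkyne carbon that carries the hydrogen. C5-N1 drops to a single bond, and C3-C7 drops to a double bond. The two formal charges of the left-hand molecule are gone. The two acetyl groups now stand on N9 and C3, the ring atoms on either side of C7.

For both reaction energies the reactant side's energy is taken off the product side's: a difference between the separate, relaxed molecules of the two sides; energies, geometries and harmonic frequencies alike come from B3LYP-D3(BJ)/def2-SVP, gas phase; in this class two molecules become one; each species counts as an ideal gas at 1 atm, 298.15 K. The electronic reaction energy of this step, -73.4 kcal/mol, becomes -55.0 kcal/mol in free energy: the correction amounts to +18.4 kcal/mol. Two molecules end as one, so free motion has turned into vibration: the entropy term alone comes to +14.8 kcal/mol; beside the entropy term stands +3.6 kcal/mol of zero-point energy and thermal enthalpy. Across all classes, over 22,021 computed steps in which two molecules become one (none larger than 28 non-hydrogen atoms), +18.1 kcal/mol is the median correction, and from +16.1 kcal/mol to +19.7 kcal/mol lie four in five; without a class to go by, the estimate is the electronic reaction energy plus 18.1 kcal/mol, give or take 2.0 kcal/mol. That margin comes from the classes counted, most of them cycloadditions, and does not hold for every class: many steps that join two molecules add only about 15 kcal/mol. Among 137 counted steps of this class the median correction is +18.1 kcal/mol; +16.6 kcal/mol to +19.4 kcal/mol holds four in five; this step lies inside that range. On a further step of the class the estimate of the reaction energy in free energy is its electronic reaction energy plus 18.1 kcal/mol, give or take 1.5 kcal/mol, that range's farthest reach from its median; the two margins come from how far the corrections scatter; the error of the level itself is in neither. This step by the coarser rule: -55.3 kcal/mol, against -55.0 kcal/mol from the calculation, a gap of 0.3 kcal/mol, inside that rule's margin of 2.0 kcal/mol. By the class's median, -73.4 kcal/mol plus 18.1 kcal/mol, the estimate for this step is -55.3 kcal/mol: a gap of 0.3 kcal/mol to the computed -55.0 kcal/mol, inside the class's margin of 1.5 kcal/mol; the two estimates are equally close.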